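A: Look at `CC(C)[C@@H:2]([CH:4]=[CH2:3])[O:7][C:9]#[N:8]` as drawn. C2 carries an isopropyl group, the vinyl group C4-C3 and the cyanate oxygen O7; O7 is bonded to C9, and C9 holds a triple bond to N8.
B: And the other side is `CC(C)/[CH:2]=[CH:4]\[CH2:3][N:8]=[C:9]=[O:7]`. What has to change?
A: N8-C3 forms and O7-C2 breaks. C2-C4 and O7-C9 rise to double bonds, C4-C3 drops to a single bond, and C9-N8 drops to a double bond. The cyanate group ends as an isocyanate group bound through nitrogen. At the transition state the reacting atoms form a ring of six atoms.
B: What would one say about the height from the structures alone?
A: The forecaster reasoned that the electrons shift around a closed loop and that no charges need to be built up. It reasoned that the cyanate linkage is weak, so the barrier should lie below that of an all-carbon analogue. The cis geometry of the new double bond was expected to cost something, so the forecaster argued for adding a little to the barrier.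
B: And the reaction energy?
A: The forecaster thought that the isocyanate group is the better arrangement of the three atoms and that the internal alkene should be more stable than the terminal one. It expected a strongly downhill step, and it thought the cis alkene should trim the gain somewhat.
B: Before any number, the convention please.
A: Here it is: barriers are counted from the reactant at its lowest located minimum; unless something else is named they are given in electronic energy, in the gas phase, at ωB97M-V/def2-TZVP//B3LYP-D3(BJ)/def2-SVP.
B: Then the saddle point.
A: The calculation finds a barrier in electronic energy above the reactant at its lowest located minimum at ωB97M-V/def2-TZVP//B3LYP-D3(BJ)/def2-SVP in the gas phase that comes to 20.1 kcal/mol. The blind forecast of 23.0 kcal/mol for the barrier in electronic energy above the reactant at its lowest located minimum at ωB97M-V/def2-TZVP//B3LYP-D3(BJ)/def2-SVP in the gas phase was 2.9 kcal/mol too high.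
B: On the energy of the two sides?
A: The blind forecast of -21.0 kcal/mol for the reaction energy in electronic energy between the separate, relaxed molecules of the two sides at ωB97M-V/def2-TZVP//B3LYP-D3(BJ)/def2-SVP in the gas phase was 2.1 kcal/mol too high.
B: Now walk through the kinds of energy.
A: With vibrations at their lowest level included, going from electronic energy to electronic energy with zero-point energy at B3LYP-D3(BJ)/def2-SVP in the gas phase moves the barrier, counted from the reactant at its lowest located minimum, by 0.7 kcal/mol, which counts as about the same. The enthalpy of activation is the difference in heat content between saddle point and reactant, thermal terms included.
B: Its effect here?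
A: For this step, going from electronic energy to enthalpy at B3LYP-D3(BJ)/def2-SVP in the gas phase lowers the barrier, counted from the reactant at its lowest located minimum, by 1.2 kcal/mol.
B: And one kind further on?
A: Going from electronic energy to free energy (harmonic, 1 atm) at B3LYP-D3(BJ)/def2-SVP in the gas phase moves the barrier, counted from the reactant at its lowest located minimum, by 0.3 kcal/mol, which counts as about the same. Changing both the treatment of the low modes and the standard state leaves a barrier in free energy (low modes after Grimme, 1 M) above the reactant at its lowest located minimum at ωB97M-V/def2-TZVP//B3LYP-D3(BJ)/def2-SVP in the gas phase that comes to 20.0 kcal/mol.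
B: Is there another starting point for the count?
A: Yes, the end of the path itself, which gives a barrier in electronic energy above the minimum at the reactant end of the path at ωB97M-V/def2-TZVP//B3LYP-D3(BJ)/def2-SVP in the gas phase that comes to 18.3 kcal/mol.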